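`COC(=O)[N-:3][N+:8](C)=[CH2:9].c1cncc([C:4]#[CH:2])c1`

The bonds to make are C9-C2 and N3-C4, and the reaction as drawn is `COC(=O)[N-:3][N+:8](C)=[CH2:9].c1cncc([C:4]#[CH:2])c1>>COC(=O)[N:3]1[N:8](C)[CH2:9][CH:2]=[C:4]1c1cccnc1`. As drawn, from left to right, this step is a 1,3-dipolar cycloaddition of an azomethine imine to an alkyne. In the same step C9-N8 drops to a single bond, and C2-C4 goes from a triple bond to a double bond.

In `[CH2:9]=[N+:8](C)[N-:3]C(=O)OC`, N3 carries the ester group and the negative charge, and N8 carries the methyl group, the positive charge and the double bond to the methylene end, C9. In `[CH:2]#[C:4]c1cccnc1`, C4 holds the pyridine ring and C2 is the open end of the alkyne, with one hydrogen on it. So the pairing puts C9 on the hydrogen-bearing carbon and N3 on the carbon that holds the pyridine ring. The product `COC(=O)[N:3]1[C:4](c2cccnc2)=[CH:2][CH2:9][N:8]1C` has a five-membered ring with two nitrogens side by side, the ester group on one and the methyl group on the other, and the pyridine ring on the carbon of the new double bond next to the ester-bearing nitrogen. C9 stays a methylene inside the ring, and C2 keeps its hydrogen. Before I plan anything around this step, I want to see how the two new bonds grow and where the climb tops out.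

Now the path, read from the reactant end. Energies are given in electronic energy at B3LYP-D3(BJ)/def2-SVP in the gas phase and a barrier is counted from the complex of the two partners, unless something else is named. Throughout, by bond order is meant the Wiberg bond order in the IAO basis, by charge the IAO charge. Take C9 and C2, with N3 and C4 beside them. At 25% of the stretch of the path in which the bonds change, the electronic energy at B3LYP-D3(BJ)/def2-SVP in the gas phase is 9.2 kcal/mol above the complex of the two partners, with C9-C2 at 2.24 Å (bond order 0.27), N3-C4 at 2.55 Å (0.13).

Where does the transition state lie? The transition state is reached at 29% of the stretch of the path in which the bonds change. In the calculation that top of the climb is a barrier of 9.5 kcal/mol in electronic energy above the complex of the two partners at B3LYP-D3(BJ)/def2-SVP in the gas phase. Right beside it comes a barrier of 13.5 kcal/mol in electronic energy above the complex of the two partners at ωB97M-V/def2-TZVP//B3LYP-D3(BJ)/def2-SVP in the gas phase.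

How far have C9-C2 and N3-C4 come by then, taken as a pair? Early or late is judged here by the bond orders: on average the two forming bonds have come 24% of their way at the transition state (early under 40%, late over 60%), which makes it early; the place on the way, in per cent of the stretch, is a second measure. And which of these two bonds has come further at that top? At the transition state, C9-C2 is further along than N3-C4.

Do the two bonds change together, or one after the other? Along the path N3-C4 lags behind C9-C2. For C9-C2 and N3-C4 taken one at a time, how far along the stretch does each reach the middle of its change? C9-C2 has made half of its change by 37% of the stretch of the path in which the bonds change, and N3-C4 has made half of its change by 69% of that stretch. Along the path the bonds change in one stage.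

Now look at N3 and C4, where the ring closes, with C9 and C2 once more beside them. At 100% of the stretch of the path in which the bonds change, the electronic energy at B3LYP-D3(BJ)/def2-SVP in the gas phase is 39.0 kcal/mol below the complex of the two partners, with C9-C2 at 1.53 Å (bond order 1.00), N3-C4 at 1.54 Å (0.95). At 100% of that stretch the path is not yet at its end: the energy there lies 16.7 kcal/mol above the minimum at the product end of the path. The calculation gives a reaction energy that comes to -55.7 kcal/mol in electronic energy between the minima at the two ends of the path at B3LYP-D3(BJ)/def2-SVP in the gas phase.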